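The bonds to make come straight from the drawing, `CS[c:4]1o[cH:3][cH:6][cH:1]1.N#Cc1cccc([CH:9]=[O:8])c1>>CS[C@@:4]12O[C@@H:3]([CH:6]=[CH:1]1)[O:8][C@H:9]2c1cccc(C#N)c1`: C4-C9 forms and C3-O8 forms. That is one new carbon-carbon bond and one new carbon-oxygen bond. And what has to break? As drawn, no bond is lost entirely, but several bonds change their drawn order. C9-O8 drops to a single bond. C4-C1 drops to a single bond, C6-C3 drops to a single bond, and C1-C6 rises to a double bond.

Walk round the furan ring with me. C4 and C3 are the two ring carbons joined to the ring oxygen, and they are the ones that take up the aldehyde group, C4 by its carbon C9 and C3 by its oxygen O8. In the product the ring oxygen bridges C4 and C3, and a new ring runs through C4, C1, C6, C3, O8 and C9. Look at C3 there: it ends up holding the ring oxygen and O8. Now look at C4: it carries four single bonds, to the ring oxygen, to C1, to C9 and to its group. In every member the reacting atoms form a ring of six atoms at the transition state.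

What changes from member to member? Only the group on C4. The partner stays the aldehyde `N#Cc1cccc([CH:9]=[O:8])c1`, whose cyano group sits on the benzene ring attached to C9. The furans are `CS[c:4]1[cH:1][cH:6][cH:3]o1`, `Cl[c:4]1[cH:1][cH:6][cH:3]o1`, `Br[c:4]1[cH:1][cH:6][cH:3]o1`, `CO[c:4]1[cH:1][cH:6][cH:3]o1` and `CC[c:4]1[cH:1][cH:6][cH:3]o1`, which gives you the methylthio, chloro, bromo, methoxy and ethyl members. Where does the group sit? Directly on a reacting atom, at the carbon end that receives C9, while C3, the other reacting atom of the furan, carries a hydrogen in all five.

You can sort the members by the atom that C4 holds in its group. The chloro and bromo members put a halogen there. The methoxy and methylthio members put oxygen and sulfur there, each carrying a methyl group. The ethyl member puts carbon there. Notice that the methoxy member's C4 ends up in the product with two oxygens on it, the ring oxygen and the one of its group.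

Two questions are open, then. How high is the barrier for each member? And which other quantity changes from member to member along with it?

Take the heights now. Energies are given in electronic energy at ωB97M-V/def2-TZVP//B3LYP-D3(BJ)/def2-SVP in the gas phase and a barrier is counted from the separated molecules, unless something else is named. Set the methylthio and chloro members side by side: the barrier in electronic energy above the separated molecules at ωB97M-V/def2-TZVP//B3LYP-D3(BJ)/def2-SVP in the gas phase for the methylthio member, 22.6 kcal/mol, and that for the chloro member, 22.1 kcal/mol, are about the same. Now put the methoxy and ethyl members next to each other: the barrier in electronic energy above the separated molecules at ωB97M-V/def2-TZVP//B3LYP-D3(BJ)/def2-SVP in the gas phase for the ethyl member, 21.9 kcal/mol, is lower than that for the methoxy member, 23.1 kcal/mol. The bromo member remains, and for it the calculation finds a 21.9 kcal/mol barrier in electronic energy above the separated molecules at ωB97M-V/def2-TZVP//B3LYP-D3(BJ)/def2-SVP in the gas phase for the bromo member. Over all five, you are looking at a range of 1.2 kcal/mol between the lowest and the highest value of the barrier in electronic energy above the separated molecules at ωB97M-V/def2-TZVP//B3LYP-D3(BJ)/def2-SVP in the gas phase in the series.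

What can you set beside those heights? Try the balance between the two sides of the reaction. In rising order of the reaction energy in electronic energy between the separate, relaxed molecules of the two sides at ωB97M-V/def2-TZVP//B3LYP-D3(BJ)/def2-SVP in the gas phase: the methoxy member, -1.5 kcal/mol; the chloro member, -0.1 kcal/mol, and the bromo member, 0.0 kcal/mol, about the same; the ethyl member, 1.2 kcal/mol, and the methylthio member, 1.5 kcal/mol, about the same.

Next, look inside the saddle point itself. By bond order is meant the Wiberg bond order in the IAO basis, by charge the IAO charge, at B3LYP-D3(BJ)/def2-SVP. How far has each member travelled along its path at that point? The transition state is central in all five members.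

And the two forming bonds, what distances do they have there? The optimised structures have 1.95 Å for C4-C9 and 1.88 Å for C3-O8 at the transition state of the methylthio member, alongside 1.93 Å for C4-C9 and 1.92 Å for C3-O8 at the transition state of the chloro member. Beside these stand 1.94 Å for C4-C9 and 1.91 Å for C3-O8 at the transition state of the bromo member and 1.95 Å for C4-C9 and 1.92 Å for C3-O8 at the transition state of the methoxy member. The remaining member has 1.91 Å for C4-C9 and 1.92 Å for C3-O8 at the transition state of the ethyl member.

One quantity is left to ask about, and it sits on the very carbon that bears the varied group. What charge does that carbon have at the saddle point? In rising order of the charge on C4 at the transition state: the methylthio member, 0.04 e; the bromo member, 0.08 e; the chloro member, 0.13 e; the ethyl member, 0.18 e; the methoxy member, 0.35 e.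

What about the other three reacting atoms, C3, C9 and O8? Take the methoxy member, where you find 0.18 e on C3 at the transition state of the methoxy member, 0.09 e on C9 and -0.46 e on O8. Then turn to the methylthio member, with 0.20 e on C3 at the transition state of the methylthio member, 0.11 e on C9 and -0.46 e on O8.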